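What could the forecaster see, and what stayed hidden? It saw the drawn structures and the bonds that change, and it saw no number of any calculation. The reaction as drawn is `c1(OC)[c:1](c2c(cc1)nc(cc2)C(=O)c1cc(OC)c(c(OC)c1)OC)[Cl:2].[n-:9]1cccc1>>c1cc2nc(C(c3cc(OC)c(OC)c(OC)c3)=O)ccc2[c:1](-[n:9]2cccc2)c1OC.[Cl-:2]`. What happens here is an attack of an anionic nucleophile on an aromatic carbon that bears a halogen. In this step C1-N9 forms and C1-Cl2 breaks, and chloride is the second product.

One question comes up at once: how high should the barrier for attack on C1 be? The forecaster reasoned that C1 should be moderately activated. It expected negative charge pushed into the ring of C1 to reach the quinoline nitrogen, and it thought the aroyl ketone might help further. The forecaster judged this relay to be indirect, with C1 in the ring without the nitrogen. It expected the adjacent methoxy group to work against attack by donating electrons. It thought the pyrrolide a weak nucleophile because its charge should be shared around its ring. The forecaster reasoned that the binding of the two partners should give the barrier no help. The forecaster then guessed a value for the barrier from these effects.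

A second question concerns the shape of the saddle point. The forecaster pictured a fairly central transition state. It expected C1-N9 to be well formed, and it expected C1-Cl2 to be stretched from its normal length with chloride departure incomplete.

Now the test, and the barrier comes before anything else. Barriers start from the complex of both partners, as gas-phase free energy (1 atm, 298 K, Grimme's treatment of low modes), if nothing else is said. OrbMol v2 (a neural network potential) produced coordinates and energies. The attack on C1 meets a barrier of 20.0 kcal/mol; the blind forecast of 18.0 kcal/mol for the barrier turned out 2.0 kcal/mol too low. What of the balance of the whole step? It shows a reaction energy that comes to -25.3 kcal/mol between the two end minima, where the products remain together as one complex. The path was traced from a single initial conformer.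

The geometry needs a definition of its terms. The charges and the Wiberg bond orders come from GFN2-xTB. Has charge moved between the partners? The pyrrolide has given up charge at the transition state, and the substrate has taken up charge at the saddle point. What do the two changing bonds look like in that structure? The calculation assigns a C1-N9 bond order of 0.44 at the saddle point beside a C1-Cl2 bond order of 0.92.

Lengths need a yardstick. For the new bond the yardstick is C1-N9 measuring 1.42 Å at the path's end. Against it stands C1-N9 measuring 1.93 Å in the transition state; the guess of 1.90 Å for C1-N9 turned out 0.03 Å too short. For the leaving chlorine the yardstick is C1-Cl2 measuring 1.74 Å at the path's reactant end. Set beside it is C1-Cl2 measuring 1.78 Å in the transition structure; the guess of 2.05 Å for C1-Cl2 ended up 0.27 Å too long. The potential imitates ωB97M-V in def2-TZVPD. To match DFT on similar steps, the energy of the saddle point was lowered by three tenths of a kcal/mol.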